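`CO[C:1]1=[CH:8][C@H:7](O[Si](C)(C)C)[C:9]1=O`

A methoxy group sits on C1, a trimethylsilyloxy group sits on C7, and C9 carries the carbonyl oxygen, while C8 between C1 and C7 bears one hydrogen. All of this hangs on a four-membered ring. Let us write the whole change on the board as drawn: `CO[C:1]1=[CH:8][C@H:7](O[Si](C)(C)C)[C:9]1=O>>CO[C:1](/[CH:8]=[CH:7]/O[Si](C)(C)C)=[C:9]=O`. On the right-hand side we read a ketene with C9 as its central carbon, still joined to C1, and the methoxy group stays on C1. The silyloxy group stays on C7, which now ends an open chain.

We can read the bookkeeping off the drawing. C9-C7 breaks. C8-C7 rises to a double bond, C9-C1 rises to a double bond, and C1-C8 drops to a single bond. As drawn, from left to right, this step is an electrocyclic ring opening of a cyclobutenone to a vinylketene.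

What would one expect from these structures alone? The silyloxy group on C7 should act as a strong donor. The forecaster reasoned that its lone pair would mix with the developing pi system and stabilise the transition state. That should lower the barrier relative to an unsubstituted ring. The methoxy group on C1 should stabilise both ends of the path and have a modest effect on the barrier itself. The forecaster reasoned that the step would be close to thermoneutral or mildly endothermic in electronic energy. With that balance the transition state should lie central. The forecaster argued that bond breaking and the pi shift would be coupled in one smooth motion, so the path should run in one stage.

Let us turn to the calculation. The level is B3LYP-D3(BJ)/def2-SVP in the gas phase and the energies are given in electronic energy, unless something else is named; a barrier is counted from the minimum at the reactant end of the path. The bond orders are of Wiberg's kind, in the IAO basis.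

We keep our eyes on C9-C7, the bond that breaks. In the calculation, at 50% of the stretch of the path in which the bonds change the electronic energy at B3LYP-D3(BJ)/def2-SVP in the gas phase is 23.7 kcal/mol above the minimum at the reactant end of the path, with C9-C7 at 2.10 Å (bond order 0.47).

Where does the transition state lie? The transition state comes at 56% of the stretch of the path in which the bonds change. The blind forecast that the transition state would be central does not hold: judged by how far the bond changes have come, the transition state is late.

For the climb the calculation gives a barrier in electronic energy above the minimum at the reactant end of the path at B3LYP-D3(BJ)/def2-SVP in the gas phase that comes to 24.6 kcal/mol. Right beside it we set a barrier in electronic energy above the minimum at the reactant end of the path at ωB97M-V/def2-TZVP//B3LYP-D3(BJ)/def2-SVP in the gas phase that comes to 29.3 kcal/mol. On the height of the climb, the blind forecast of 24.0 kcal/mol for the barrier in electronic energy above the minimum at the reactant end of the path at B3LYP-D3(BJ)/def2-SVP in the gas phase was 0.6 kcal/mol too low, which counts as a hit.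

How many stages does the path have? The blind forecast that the path would run in one stage holds: the path has a single stage.

We come back to C9-C7 for one more look. Then at 99% of the stretch of the path in which the bonds change the electronic energy at B3LYP-D3(BJ)/def2-SVP in the gas phase is 16.8 kcal/mol above the minimum at the reactant end of the path, with C9-C7 at 2.61 Å (bond order 0.09). The point at 99% of that stretch is not the path's end: its energy stands 7.2 kcal/mol above the minimum at the product end of the path. The computed balance is a reaction energy of 9.6 kcal/mol in electronic energy between the minima at the two ends of the path at B3LYP-D3(BJ)/def2-SVP in the gas phase.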